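`CC[CH:1]=[C:5]=O.CC(C)(C)C=[C:2]=[O:6]`

Two new bonds have to be made. C1-C2 forms, joining the carbon that bears the ethyl group in `CC[CH:1]=[C:5]=O` to the central carbon of `CC(C)(C)C=[C:2]=[O:6]`. C5-O6 forms, joining the central carbon of the ethyl ketene to the oxygen of the tert-butyl ketene. Two existing bonds change as well: C1-C5 drops to a single bond, and C2-O6 drops to a single bond. The oxygen on C5 stays a carbonyl oxygen, and C2 keeps its double bond to the carbon bearing the tert-butyl group. C1, C5, O6 and C2 make up the four-membered ring of `CC[C@H]1C(=O)O/C1=C/C(C)(C)C`.

The step drawn here, read from left to right, is a [2+2] cycloaddition of two ketenes to a 4-alkylidene beta-lactone (the diketene type).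

What has to be known about this step? The saddle point and the minima on both sides were optimised at B3LYP-D3(BJ)/def2-SVP, and every other level here is a single point on those geometries. How high is the barrier at the level of the geometry? What do the other two levels give for it? And how far does each of those numbers lie from the first?

To answer, a convention has to stand: barriers are counted from the separated molecules; unless something else is named they are given in electronic energy, in the gas phase, at B3LYP-D3(BJ)/def2-SVP. The calculation arrives at a barrier in electronic energy above the separated molecules at B3LYP-D3(BJ)/def2-SVP in the gas phase that comes to 21.9 kcal/mol. The next level to ask about differs in its name from the geometry's level in the basis set alone. That single point yields a barrier in electronic energy above the separated molecules at B3LYP-D3(BJ)/6-31G(d)//B3LYP-D3(BJ)/def2-SVP in the gas phase that comes to 20.4 kcal/mol. The level that remains has another functional and another basis set in its name. Computed there is a barrier in electronic energy above the separated molecules at ωB97M-V/def2-TZVP//B3LYP-D3(BJ)/def2-SVP in the gas phase that comes to 23.9 kcal/mol.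

The two sides of the step still have to be compared with each other. The calculation reports a reaction energy in electronic energy between the separate, relaxed molecules of the two sides at B3LYP-D3(BJ)/def2-SVP in the gas phase that comes to -30.4 kcal/mol. The first single point returns a reaction energy in electronic energy between the separate, relaxed molecules of the two sides at B3LYP-D3(BJ)/6-31G(d)//B3LYP-D3(BJ)/def2-SVP in the gas phase that comes to -32.1 kcal/mol. The second returns a reaction energy in electronic energy between the separate, relaxed molecules of the two sides at ωB97M-V/def2-TZVP//B3LYP-D3(BJ)/def2-SVP in the gas phase that comes to -30.6 kcal/mol.

Now the distance of each single-point barrier from the number at the geometry's level, in the same order. Going from B3LYP-D3(BJ)/def2-SVP to B3LYP-D3(BJ)/6-31G(d)//B3LYP-D3(BJ)/def2-SVP, in electronic energy in the gas phase, lowers the barrier, counted from the separated molecules, by 1.5 kcal/mol. Going from B3LYP-D3(BJ)/def2-SVP to ωB97M-V/def2-TZVP//B3LYP-D3(BJ)/def2-SVP, in electronic energy in the gas phase, raises the barrier, counted from the separated molecules, by 2.0 kcal/mol.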